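Let us start with what we can read straight off the board. We have `CS(=O)(=O)/[CH:3]=[CH:9]/[CH:4]=[CH2:6]` and `C[C:7]#[C:2]C#N`. On the diene the methylsulfonyl group sits directly on C3, at one end of the chain, and its neighbour C9 carries a hydrogen. At the other end stands C6, a bare methylene end, joined to C4. In the alkyne the triple bond links C7 and C2: C7 carries a methyl group, and C2 carries the cyano group.

Two bonds must form, and the ends of the diene can meet the ends of the alkyne in two ways. One way runs as `CS(=O)(=O)/[CH:3]=[CH:9]/[CH:4]=[CH2:6].C[C:7]#[C:2]C#N>>CS(=O)(=O)[C@@H:3]1[CH:9]=[CH:4][CH2:6][C:7](C)=[C:2]1C#N`. Here C6-C7 forms and C3-C2 forms, and we arrive at `CC1=C(C#N)[C@H](S(C)(=O)=O)C=CC1`, with the sulfonyl-bearing carbon beside the cyano-bearing carbon. We call this the ortho path. The other way runs as `CS(=O)(=O)/[CH:3]=[CH:9]/[CH:4]=[CH2:6].C[C:7]#[C:2]C#N>>CS(=O)(=O)[C@H:3]1[CH:9]=[CH:4][CH2:6][C:2](C#N)=[C:7]1C`. Here C6-C2 forms and C3-C7 forms, and we arrive at `C[C:7]1=[C:2](C#N)[CH2:6][CH:4]=[CH:9][C@@H:3]1S(C)(=O)=O`, with the sulfonyl-bearing carbon beside the methyl-bearing carbon. This is the meta path. Each product holds a six-membered ring. On either path C4-C9 gains double-bond character, while C9-C3 and C6-C4 drop to a single bond and C7-C2 drops from a triple to a double bond.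

From the structures one would expect both partners to be electron-poor, and the outcome should hang on how the ends are polarized. The forecaster reasoned that the sulfonyl group would leave C6 as the more reactive end of the diene. The forecaster argued that the cyano group would make C7 the end that bonds most easily. A C6-C7 bond should then let the charge building at C2 spread into the cyano group. The meta path would set the sulfonyl group beside the methyl group, and that should add a penalty. The forecaster expected that the ortho path would have the lower barrier. The forecaster judged that a clear margin would separate the two barriers, with weak polarization effects limiting its size.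

Here the level is ωB97M-V/def2-TZVP//B3LYP-D3(BJ)/def2-SVP in the gas phase, energies are told in electronic energy and a barrier is measured from the separated molecules, save where something else is named. Start with the ordering of the two barriers: the blind forecast that the ortho path would have the lower barrier does not hold: the barrier in electronic energy above the separated molecules at ωB97M-V/def2-TZVP//B3LYP-D3(BJ)/def2-SVP in the gas phase on the meta path, 22.4 kcal/mol, is lower than that on the ortho path, 27.0 kcal/mol. The blind forecast of 2.0 kcal/mol for the gap by which the ortho path would lie below the other, both barriers taken in electronic energy above the separated molecules at ωB97M-V/def2-TZVP//B3LYP-D3(BJ)/def2-SVP in the gas phase, came out 6.6 kcal/mol too large.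

Now we walk each path to its transition state. On both paths the reacting atoms form a ring of six atoms there. Bond orders are Wiberg bond orders in the IAO basis, at B3LYP-D3(BJ)/def2-SVP. Take the ortho path, where the calculation finds lengths of 2.07 Å for C6-C7 and 2.61 Å for C3-C2 at the ortho transition state. C6-C7 has covered 40% of the way to its product bond order, and C3-C2 has covered 19% of the way to its product bond order. Turning to the meta path, the optimised structure has lengths of 2.27 Å for C6-C2 and 2.32 Å for C3-C7 at the meta transition state. C6-C2 has covered 29% of the way to its product bond order, and C3-C7 has covered 29% of the way to its product bond order.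

Now we set the two paths side by side on the board. The meta path is favoured over the ortho path, of the paths computed, and the barrier in electronic energy above the separated molecules at ωB97M-V/def2-TZVP//B3LYP-D3(BJ)/def2-SVP in the gas phase of the meta path lies 4.6 kcal/mol below that of the ortho path.

How do the two new bonds stand to each other on each path? At the ortho transition state, C3-C2 is less advanced than C6-C7, and C3-C7 and C6-C2 are about equally far along at the meta transition state. Where do the transition states sit along the paths? The transition state is early in both paths. And what of the products? The reaction energy in electronic energy between the separate, relaxed molecules of the two sides at ωB97M-V/def2-TZVP//B3LYP-D3(BJ)/def2-SVP in the gas phase on the ortho path, -65.3 kcal/mol, and that on the meta path, -65.0 kcal/mol, are about the same.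

A further pair of barriers goes on the board: the barrier in electronic energy above the separated molecules at B3LYP-D3(BJ)/def2-SVP in the gas phase on the meta path, 14.5 kcal/mol, is lower than that on the ortho path, 19.0 kcal/mol.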